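`CNC(=O)/[CH:2]=[CH:6]/[CH2:3][CH2:5]/[CH:9]=[CH:8]/C`

C8-C2 has to be made and C5-C3 has to be broken in the reaction drawn as `CNC(=O)/[CH:2]=[CH:6]/[CH2:3][CH2:5]/[CH:9]=[CH:8]/C>>CNC(=O)[C@@H:2]([C@@H:8](C)[CH:9]=[CH2:5])[CH:6]=[CH2:3]`. As drawn, from left to right, this step is a Cope rearrangement. The reactant is an open chain with no ring, and it holds two carbon-carbon double bonds, C6-C2 and C8-C9, both drawn trans. Two methylene carbons, C3 and C5, link these double bonds, and the single bond between those two carbons is the bond that breaks. At one end of the reacting stretch, C2 bears a hydrogen and the carbonyl carbon of a methylamide group. At the other end, C8 bears a hydrogen and a methyl group. C6 and C9 each bear one hydrogen, and C3 and C5 each bear two. The substituents therefore stand on C2 and C8, the two carbons that become bonded to each other. As C8-C2 forms and C5-C3 breaks, C6-C2 drops to a single bond and C3-C6 rises to a double bond. In the same step, C8-C9 drops to a single bond and C9-C5 rises to a double bond. At the saddle point of the calculation, the reacting atoms C2, C6, C3, C5, C9 and C8 form a ring of six atoms, a boat, with the carbonyl of the methylamide group s-trans to the reacting double bond C6-C2. The product is an open chain with two new vinyl groups, one made of C6 and C3, the other of C9 and C5. C2 now bears the methylamide group, a hydrogen, C8 and the first of these vinyl groups, while C8 bears the methyl group, a hydrogen, C2 and the second, and both carbons are drawn as stereocentres with a defined configuration. Gas phase, electronic energies, barriers from the reactant at its lowest located minimum; the geometries come from B3LYP-D3(BJ)/def2-SVP. -0.3 kcal/mol: by so much this step's barrier moves from B3LYP-D3(BJ)/def2-SVP, 39.6 kcal/mol, to B3LYP-D3(BJ)/def2-TZVP, 39.3 kcal/mol. Among the 506 steps of its class computed alike the median move is -0.3 kcal/mol; between -1.0 kcal/mol and +0.7 kcal/mol lie eight of ten: this step lies inside that span. The class's median move, -0.3 kcal/mol, is small: what counts on a next step of this class computed alike is the allowance: the barrier at B3LYP-D3(BJ)/def2-SVP with the median added came within 1.0 kcal/mol of the barrier at B3LYP-D3(BJ)/def2-TZVP in eight of ten or more of these steps. Tried on this step: 39.3 kcal/mol expected, 39.3 kcal/mol found at B3LYP-D3(BJ)/def2-TZVP: off by 0.0 kcal/mol, inside the allowance. With the geometries unchanged, a better level, ωB97M-V/def2-TZVP, gives this step a barrier of 47.7 kcal/mol.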